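The bonds to be made and broken in `CC(=O)N1[CH2:6][CH:7]=[C:5](c2cccc(F)c2)[CH2:4]1>>CC(=O)n1[cH:6][cH:7][c:5](-c2cccc(F)c2)[cH:4]1.[H][H]` are these: H6-H4 forms, H6-C6 breaks and C4-H4 breaks. The ring holds five atoms: the nitrogen, C6, C7, C5 and C4. The nitrogen carries the acetyl group, and C5 bears the fluorophenyl group. Both departing hydrogens leave ring carbons bonded to that nitrogen. As drawn on the product side, C7-C5 drops to a single bond. C6-C7 rises to a double bond, and so does C5-C4.

As drawn, from left to right, this step is a loss of dihydrogen from a five-membered ring (a 1,4-elimination across the ring).

On which structures do the energies rest? The saddle point and the minima on both sides were optimised at B3LYP-D3(BJ)/def2-SVP in gas phase. Every other level here is a single point on those geometries. How high is the barrier at the level of the optimisation, and what do the other levels return for this same saddle point?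

Unless the sentence names something else, read every energy as electronic energy at B3LYP-D3(BJ)/def2-SVP in the gas phase and every barrier as measured from the reactant at its lowest located minimum.

For the level of the optimisation, the calculation arrives at a barrier that comes to 58.1 kcal/mol above the reactant at its lowest located minimum, in electronic energy at B3LYP-D3(BJ)/def2-SVP in the gas phase. A change of basis set comes next, and the saddle point now carries a barrier that comes to 61.0 kcal/mol above the reactant at its lowest located minimum, in electronic energy at B3LYP-D3(BJ)/6-31G(d)//B3LYP-D3(BJ)/def2-SVP in the gas phase. A change of functional on that basis set comes after it, and the step then has a barrier that comes to 63.3 kcal/mol above the reactant at its lowest located minimum, in electronic energy at M06-2X/6-31G(d)//B3LYP-D3(BJ)/def2-SVP in the gas phase.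

What of the two sides of the step, the ring compound on one and the product ring with dihydrogen on the other? The step as drawn has a reaction energy of 16.2 kcal/mol between the separate, relaxed molecules of the two sides, in electronic energy at B3LYP-D3(BJ)/def2-SVP in the gas phase. With the change of basis set on the same geometries, the step stands at a reaction energy of 17.5 kcal/mol between the separate, relaxed molecules of the two sides, in electronic energy at B3LYP-D3(BJ)/6-31G(d)//B3LYP-D3(BJ)/def2-SVP in the gas phase. With the change of functional, the step comes out at a reaction energy of 18.3 kcal/mol between the separate, relaxed molecules of the two sides, in electronic energy at M06-2X/6-31G(d)//B3LYP-D3(BJ)/def2-SVP in the gas phase.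

How far does each barrier stand from that of the level of the optimisation? Take the change of basis set again: from B3LYP-D3(BJ)/def2-SVP to B3LYP-D3(BJ)/6-31G(d)//B3LYP-D3(BJ)/def2-SVP the barrier, counted from the reactant at its lowest located minimum, rises by 2.9 kcal/mol; both barriers are in electronic energy in the gas phase. Then take the change of functional: from B3LYP-D3(BJ)/def2-SVP to M06-2X/6-31G(d)//B3LYP-D3(BJ)/def2-SVP the barrier, counted from the reactant at its lowest located minimum, rises by 5.2 kcal/mol; both barriers are in electronic energy in the gas phase.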